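Bonds to make and break, read off `FC(F)(F)/[CH:5]=[CH:2]/[CH2:9][B:4]1OCCO1>>FC(F)(F)[C@H:5]([CH:2]=[CH2:9])[B:4]1OCCO1`: B4-C5 has to form and B4-C9 has to break. The step drawn here, read from left to right, is a 1,3-borotropic shift of an allylboron compound. Start with the reactant. It is an open chain of three carbons with a trifluoromethyl group at one end and boron at the other. C5 carries the trifluoromethyl group and one hydrogen, and a double bond joins it to C2. C2 carries one hydrogen and is bonded to C9. The trifluoromethyl group and C9 stand trans across that double bond, as drawn. C9 is a methylene carbon with two hydrogens, and its remaining bond goes to B4. B4 has three bonds as drawn: one to C9 and one to each of two oxygens. A two-carbon bridge links those oxygens, which gives a five-membered ring of boron, two oxygens and two carbons. Every bond of that ring is the same on both sides of the arrow, and so is every bond of the trifluoromethyl group. Four bonds are involved, all among B4, C2, C5 and C9. Besides the two boron-carbon bonds, two carbon-carbon bonds change in the same step: C2-C5 drops to a single bond and C9-C2 rises to a double bond. No atom enters or leaves, with one molecule on each side of the arrow. What is new in the product is a terminal vinyl group, made of C2 and C9, on C5. C5 now bears B4, C2, the trifluoromethyl group and one hydrogen. That makes C5 a stereocentre, drawn as one of its two mirror forms, and the reactant has no stereocentre. Counted from the reactant at its lowest located minimum; in this class one molecule passes through the saddle point; all at B3LYP-D3(BJ)/def2-SVP, geometries and harmonic frequencies too, as an ideal gas at 298.15 K and 1 atm. Added here are the changes in zero-point energy and thermal enthalpy and the entropy term, which is minus the temperature times the change in entropy. 42.1 kcal/mol in electronic energy, 44.0 kcal/mol in free energy: a correction of +1.9 kcal/mol. By itself the entropy term is +3.6 kcal/mol: on one molecule's way to the saddle point, translation and nearly all rotation stay as they were. Over 131 counted reactions of the class: a median of +2.8 kcal/mol, +1.4 kcal/mol to +4.1 kcal/mol for four in five; here it lies inside that range. A margin of 1.4 kcal/mol around the electronic barrier plus 2.8 kcal/mol took in at least four in five of these reactions: keep it for a further reaction. Here: 44.9 kcal/mol by the sum, 44.0 kcal/mol by the calculation: 0.9 kcal/mol apart, inside the margin.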